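Which bonds have to be made and broken in `c1coc(/[CH:9]=[CH:3]/[CH:6]=[CH:4]/COC[CH:5]=[CH2:8])c1>>c1coc([C@@H:9]2[CH2:8][C@H:5]3COC[C@@H:4]3[CH:6]=[CH:3]2)c1`?

As drawn, from left to right, this step is an intramolecular Diels-Alder reaction.

C4-C5 forms and C9-C8 forms: these are the two new bonds of the product side. No link between two atoms is gone, and the change in the remaining bonds is one of bond type. C5-C8 drops to a single bond. C4-C6 drops to a single bond. C3-C9 drops to a single bond. C6-C3 rises to a double bond.

What is the reactant? `[CH2:8]=[CH:5]COC/[CH:4]=[CH:6]/[CH:3]=[CH:9]/c1ccco1` is an open chain with a furan ring at one end and a terminal alkene at the other. The carbon next to the furan oxygen carries C9. From C9 the chain runs through C3 and C6 to C4, with double bonds between C9 and C3 and between C6 and C4. C4 carries a methylene group, and an ether oxygen and a second methylene group lead on to C5, which is double-bonded to C8.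

What is the product? `[CH:3]1=[CH:6][C@H:4]2COC[C@@H:5]2[CH2:8][C@H:9]1c1ccco1` has two rings besides the furan: a six-membered carbocycle and a five-membered ring that contains the ether oxygen. The carbocycle runs through C9, C8, C5, C4, C6 and C3, and the two rings share C4-C5.

What sits at the ends of the new bonds? C9 carries the furan ring and one hydrogen, and C8 carries two hydrogens. C4 and C5 each carry one hydrogen and one methylene group of the ether bridge.

Electronic energies in the gas phase are used throughout; reaction energies are differences between the reactant and the product, each at its lowest located minimum; the geometries come from B3LYP-D3(BJ)/def2-SVP and stay the same at both levels. The reaction energy of this step is -25.7 kcal/mol at B3LYP-D3(BJ)/def2-SVP, -32.7 kcal/mol at ωB97M-V/def2-TZVP; the shift is -7.0 kcal/mol. Among the 360 steps counted for this class, shifts run from -4.9 kcal/mol to -2.0 kcal/mol in eight cases of ten, with a median of -3.7 kcal/mol; this step is among those counted and lies under that span. On a further step of the class, its reaction energy at B3LYP-D3(BJ)/def2-SVP less 3.7 kcal/mol stands for the one at ωB97M-V/def2-TZVP, usually to within 1.7 kcal/mol, as far as that span reaches from the median; the margin tells how well the one level can stand in for the other in this class, not how accurate either is. For this step the rule yields -25.7 kcal/mol less 3.7 kcal/mol, that is -29.4 kcal/mol; the calculation at ωB97M-V/def2-TZVP has -32.7 kcal/mol; 3.3 kcal/mol apart, outside the margin.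

How often such an estimate holds was counted on some computed cases of the class; for further cases it may hold less often.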